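`[Cl:1][C:6][Cl:2].CCCC(C)(C)[C:9]#[CH:5]`

Start with what sits around the reacting atoms. C6 is the carbene carbon and carries the two chlorines, Cl1 and Cl2. C5 is the terminal alkyne carbon and bears one hydrogen. C9 is the other alkyne carbon, and next to it stands a quaternary carbon with two methyl groups and a propyl chain. The reaction as drawn is `[Cl:1][C:6][Cl:2].CCCC(C)(C)[C:9]#[CH:5]>>CCCC(C)(C)[C:9]1=[CH:5][C@@:6]1([Cl:1])[Cl:2]`. As drawn, from left to right, this step is an addition of a singlet carbene to an alkyne (a cyclopropene forms). Two new bonds are drawn, C6-C5 and C6-C9, and both run from C6. The drawn product has a three-membered ring.

The forecaster reasoned that the two chlorines would feed lone-pair density into the empty orbital of C6 and make the carbene a sluggish reagent. It thought that an alkyne would be a poorer partner than an alkene. From these two points one would expect a climb above that of a carbene addition to a simple alkene. The forecaster argued that the alkyl group should push density toward C5 and shield C9. It concluded that the electrophilic carbene should reach C5 first, so C6-C5 should form before C6-C9. The forecaster expected the step to release energy, so the transition state should be early. The path should run in one stage through a single saddle point.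

From here on, energies are given in electronic energy at B3LYP-D3(BJ)/def2-SVP in the gas phase, unless something else is named, and a barrier is counted from the complex of the two partners. Throughout, by bond order is meant the Wiberg bond order in the IAO basis, by charge the IAO charge.

Look at the two new bonds, C6-C5 and C6-C9: at 25% of the stretch of the path in which the bonds change the electronic energy at B3LYP-D3(BJ)/def2-SVP in the gas phase is 2.5 kcal/mol above the complex of the two partners, with C6-C5 at 2.66 Å (bond order 0.18), C6-C9 at 2.36 Å (0.16). Where does the transition state lie? The transition state comes at 35% of the stretch of the path in which the bonds change. The blind forecast that the transition state would be early holds: judged by how far the bond changes have come at the transition state, 24% on average (under 40% early, over 60% late), the transition state is early; the per cent of the stretch says where it lies on the way, which is another measure.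

How high is the climb? The calculation gives a barrier in electronic energy above the complex of the two partners at ωB97M-V/def2-TZVP//B3LYP-D3(BJ)/def2-SVP in the gas phase that comes to 5.8 kcal/mol. The path itself has a barrier in electronic energy above the complex of the two partners at B3LYP-D3(BJ)/def2-SVP in the gas phase that comes to 2.9 kcal/mol. The blind forecast of 12.0 kcal/mol for the barrier in electronic energy above the complex of the two partners at B3LYP-D3(BJ)/def2-SVP in the gas phase came out 9.1 kcal/mol too high.

Do the two new bonds change together or one after the other? At the transition state, C6-C9 and C6-C5 are about equally far along. The blind forecast that C6-C5 would change before C6-C9 along the path has the numbers leaning against it: C6-C5 has a slightly higher bond order early on, but the lengths and the later bond orders put C6-C9 ahead, though not by enough on every measure for a firm call. On the shape of the path, the forecast that the path would run in one stage holds: the path runs in one stage.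

Next, the same two bonds, C6-C5 and C6-C9: at 75% of the stretch of the path in which the bonds change the electronic energy at B3LYP-D3(BJ)/def2-SVP in the gas phase is 19.2 kcal/mol below the complex of the two partners, with C6-C5 at 2.06 Å (bond order 0.76), C6-C9 at 1.53 Å (0.95). At 75% of that stretch the path is not yet at its end: the energy there lies 50.0 kcal/mol above the minimum at the product end of the path. The step carries a -69.2 kcal/mol reaction energy in electronic energy between the minima at the two ends of the path at B3LYP-D3(BJ)/def2-SVP in the gas phase.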